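Two bonds have to be made in `O=[C:8]=[C:5](Cl)Cl.CCC[C:7]#[C:1]CC>>CCC[C:7]1=[C:1](CC)[C:8](=O)[C:5]1(Cl)Cl`: C5-C7 and C8-C1. Along the way C5-C8 drops to a single bond, and C1-C7, a triple bond in the drawing, ends as the double bond of the ring. As drawn, from left to right, this step is a [2+2] cycloaddition of a ketene with an alkyne to a cyclobutenone. Partner A is `O=[C:8]=[C:5](Cl)Cl`, which bears C5 and C8, and partner B is `CC[C:1]#[C:7]CCC`, which bears C1 and C7. C5 carries two chlorine atoms, and C8 sits between the oxygen and C5, joined to each by a double bond in the drawing. C1 carries an ethyl group and C7 a propyl group. The product holds a four-membered ring.

The drawing leaves three questions open. Do the two new bonds grow at one pace, or does one of them run ahead at the transition state? Which partner supplies electrons to the other? And what does it cost to bend each partner into shape?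

The two new contacts come out with lengths of 2.80 Å for C5-C7 and 1.79 Å for C8-C1 at the transition state. For what follows, charges are IAO charges and bond orders are Wiberg bond orders in the IAO basis, at B3LYP-D3(BJ)/def2-SVP. How far has each bond travelled? The optimised structure has a C5-C7 bond order of 0.09 at the transition state and a C8-C1 bond order of 0.49. C5-C7 has covered 9% of the way to its product bond order, and C8-C1 has covered 48% of the way to its product bond order. At the transition state, C5-C7 is less advanced than C8-C1. The two forming bonds have made 28% of their change in bond order on average at the transition state, and this is an early transition state.

Now the flow of electrons. The frontier orbitals offer two pairings for this flow, and the gap from the HOMO of partner A to the LUMO of partner B at B3LYP-D3(BJ)/def2-SVP, 7.5 eV, is larger than the gap from the HOMO of partner B to the LUMO of partner A at B3LYP-D3(BJ)/def2-SVP, 4.1 eV. In the charge balance, partner B has given up 0.35 e of charge at the transition state, and partner A has taken up 0.35 e of charge at the transition state.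

The cost of bending comes next. Energies enter here, and unless the sentence names something else, read every energy as electronic energy at ωB97M-V/def2-TZVP on geometries from B3LYP-D3(BJ)/def2-SVP in the gas phase and every barrier as measured from the separated molecules. For the bending, the electronic distortion energy of partner A at B3LYP-D3(BJ)/def2-SVP in the gas phase, 25.4 kcal/mol, is larger than that of partner B, 5.5 kcal/mol. The attraction between the bent partners enters as well, and the 25.4 kcal/mol of electronic energy to distort partner A, the 5.5 kcal/mol of electronic energy to distort partner B and the electronic interaction energy of -27.9 kcal/mol between them add up to the barrier of 3.0 kcal/mol in electronic energy above the separated molecules at B3LYP-D3(BJ)/def2-SVP in the gas phase. For the height of the step, the calculation gives a barrier of 8.8 kcal/mol above the separated molecules, in electronic energy at ωB97M-V/def2-TZVP//B3LYP-D3(BJ)/def2-SVP in the gas phase. The step ends in the closed ring, with a reaction energy that comes to -59.3 kcal/mol between the separate, relaxed molecules of the two sides, in electronic energy at ωB97M-V/def2-TZVP//B3LYP-D3(BJ)/def2-SVP in the gas phase.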